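How far along its path does the saddle point of this step lie, and does the step go with its class?

Good question, and we can take it slowly, starting with the groups at the reacting atoms in `[CH:2]#[N+:7][NH-:8].CCO[C:3](C)=[CH2:1]>>CCO[C@@:3]1(C)[CH:2]=[N:7][NH:8][CH2:1]1`. Look at the left-hand partner, `[CH:2]#[N+:7][NH-:8]`, atom by atom. C2 bears one hydrogen, N7 bears no substituent, and N8 bears one hydrogen. The chain also carries formal charges: plus on N7 and minus on N8. Now turn to the other partner, `CCO[C:3](C)=[CH2:1]`. C3 bears an ethoxy group, joined through its oxygen, and a methyl group. C1 is a methylene end with two hydrogens. Both substituents of this double bond therefore stand on C3, and C1 has none.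

As drawn, from left to right, this step is a 1,3-dipolar cycloaddition of a nitrile imine to an alkene.

Which ends meet? The chain C2, N7, N8 offers C2 and N8 as its two termini, and the double bond offers C3 and C1. The labels pair them up: C2 meets C3, and N8 meets C1. Two bonds form, C2-C3 and N8-C1. C3-C1 drops to a single bond. C2-N7 is drawn triple on the left and double on the right. N7-N8 is drawn single on both sides, though the formal charges on N7 and N8 are gone from the drawing on the right.

Now read the product, `CCO[C@@:3]1(C)[CH:2]=[N:7][NH:8][CH2:1]1`, around its ring: C3, C2, N7, N8, C1, and back to C3. C3 still bears the ethoxy and methyl groups, and it is now bonded to C2 and C1 as well, with its configuration drawn. C2 keeps its hydrogen and carries the double bond to N7. N8 keeps its hydrogen, and the methylene C1 stands between N8 and C3. At the saddle point, the reacting atoms form a ring of five atoms: C2, N7, N8, C1 and C3.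

A bond's progress is the share made of its change in Wiberg bond order from end to end of the path; the energies, electronic, in the gas phase, at B3LYP-D3(BJ)/def2-SVP, count from the complex of the two partners. 16.9 kcal/mol is the barrier, -49.5 kcal/mol the reaction energy. The saddle point has C2-C3 at 2.21 Å (bond order 0.30) and N8-C1 at 2.39 Å (bond order 0.27). 29%: so far, on the mean, the two forming bonds have come at the saddle point; over 273 steps of the class, computed alike, the median is 23%, and the middle eight tenths run from 19% to 26%: this step lies over the upper end of that span. Of these steps the half with a reaction energy of -56.0 kcal/mol or under has its saddle points at a median of 22%, the other half at 25%: in this class the bonds have come less far at the saddle points of the more downhill steps; this step is of the less downhill half. Three classes, computed alike and ordered by their median reaction energies, each with that median and, behind it, the median of how far the bonds have come at its saddle points: this step's class, 273 steps: -56.0 kcal/mol, 23%; a Wolff rearrangement, 90 steps: -23.2 kcal/mol, 40%; a retro-hetero-Diels-Alder loss of carbon dioxide from a 3,6-dihydro-2-pyranone to a diene, 409 steps: -0.4 kcal/mol, 53%. Within 4 points of the median of this step's class: there lie eight of ten or more of its steps, and so much a next step of the class has to allow for; less far the more downhill that next step is. At the more reliable ωB97M-V/def2-TZVP the median reaction energy for the Wolff rearrangement would be about -33 kcal/mol in place of -23.2 kcal/mol.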